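The forecaster pictured a shift of the vinyl group from one carbon to its neighbour. The drawn reaction is `C=[CH:8]/[C:3](=[C:7](/N)C(N)=O)[NH2:5]>>C=[CH:8][C:7](N)(C(N)=O)[C-:3]=[NH2+:5]`. In the reactant `C=[CH:8]/[C:3](=[C:7](/N)C(N)=O)[NH2:5]` the vinyl carbon C8 is bonded to C3, which also bears the amino nitrogen N5 and is doubly bonded to C7. C7 bears a second amino group and the amide group. In the product `C=[CH:8][C:7](N)(C(N)=O)[C-:3]=[NH2+:5]` the bond C3-C8 is lost and the new bond C7-C8 forms. C7 then has four substituents, and C3 is left with two neighbours and a formal negative charge next to a formally positive N5. The three reacting carbons C3, C7 and C8 make up a three-membered ring on the way across.

How high would the barrier be? The forecaster reasoned that the amino group on C3 would steady the two-coordinate carbon as it develops. It reasoned that the step would be strongly uphill all the same, since a conjugated reactant would be traded for a carbene. The forecaster thought that the way back would cost something of its own, so the forward barrier should be the reaction energy with that amount on top.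

What would the saddle point look like? The forecaster argued that an uphill step should have a transition state like the product. It expected the old bond from C8 to be stretched a long way and the new bond from C8 to be largely made, and it expected the bridge to be lopsided.

Now the calculation, beginning with the course of the path: the path has a single stage.

Where does C8 stand with respect to C7? At the far end of the path the calculation gives a C7-C8 distance of 1.52 Å at the product end of the path. At the saddle point it gives a C7-C8 distance of 1.72 Å at the transition state. On this length: the forecast of 1.85 Å for C7-C8 is 0.13 Å longer than the calculated value and counts as a hit.

Where does C8 stand with respect to C3? The path starts with a C3-C8 distance of 1.46 Å at the reactant end of the path. At the saddle point the calculation gives a C3-C8 distance of 1.74 Å at the transition state. On this length: the forecast of 2.05 Å for C3-C8 is 0.31 Å longer than the calculated value.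

What do the two arms of the bridge look like side by side? In the calculated geometry C7-C8 at the transition state, 1.72 Å, and C3-C8, 1.74 Å, are about the same.

How far have the bonds come? A convention is needed for that: by bond order is meant the Wiberg bond order in the IAO basis, by charge the IAO charge, at B3LYP-D3(BJ)/def2-SVP. The calculation gives a C7-C8 bond order of 0.60 at the transition state and a C3-C8 bond order of 0.60. The two other bonds of the reacting part show a C3-N5 bond order of 1.31 and a C7-C3 bond order of 1.16. Counted as progress, C7-C8 has made 62% of its change in bond order, and C3-C8 has made 48% of its change in bond order. By the calculation on average the two forming and breaking bonds stand at 55% of their change in bond order, along with a synchronicity of 0.88 at the transition state. On the place of the saddle point: the blind forecast that the transition state would be late does not hold: the saddle point is central.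

What does the step cost? A word on the energies comes beforehand: unless something else is named, an energy here is an electronic energy at ωB97M-V/def2-TZVP on geometries from B3LYP-D3(BJ)/def2-SVP in the gas phase, and a barrier is counted from the minimum at the reactant end of the path. Between its two ends the calculation gives a reaction energy of 33.6 kcal/mol in electronic energy between the minima at the two ends of the path at ωB97M-V/def2-TZVP//B3LYP-D3(BJ)/def2-SVP in the gas phase. For the climb, the geometry's own method gives a barrier in electronic energy above the minimum at the reactant end of the path at B3LYP-D3(BJ)/def2-SVP in the gas phase that comes to 62.7 kcal/mol. A second functional gives a barrier in electronic energy above the minimum at the reactant end of the path at M06-2X/def2-TZVP//B3LYP-D3(BJ)/def2-SVP in the gas phase that comes to 60.8 kcal/mol. The third gives a barrier in electronic energy above the minimum at the reactant end of the path at ωB97M-V/def2-TZVP//B3LYP-D3(BJ)/def2-SVP in the gas phase that comes to 60.3 kcal/mol. On the barrier: the blind forecast of 58.0 kcal/mol for the barrier in electronic energy above the minimum at the reactant end of the path at ωB97M-V/def2-TZVP//B3LYP-D3(BJ)/def2-SVP in the gas phase lies 2.3 kcal/mol under the calculated value.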